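`C[N:4]([CH2:7][CH:9]=[CH2:8])[C:5](N1CCCC1)=[CH2:6]`

The bond to be made is C6-C8 and the bond to be broken is N4-C7, and you can find all four of these atoms in the reaction as drawn: `C[N:4]([CH2:7][CH:9]=[CH2:8])[C:5](N1CCCC1)=[CH2:6]>>C/[N:4]=[C:5](\N1CCCC1)[CH2:6][CH2:8][CH:9]=[CH2:7]`. The step drawn here, read from left to right, is a Claisen-type [3,3]-sigmatropic rearrangement of an allyl vinyl or allyl aryl ether, sulfide or amine.

Let us take the reactant apart, atom by atom. What is N4? It is a tertiary amine nitrogen with three carbon substituents: a methyl group, the allyl carbon C7 and the vinyl carbon C5. What does the allyl group look like? C7 is a methylene carbon joined to C9, and C9 carries a double bond to the terminal methylene carbon C8. And the vinyl part? C5 carries a double bond to the terminal methylene carbon C6. Besides N4, C5 bears the nitrogen of a pyrrolidine ring, a saturated ring of five atoms, four carbons and one nitrogen. None of the atoms of that ring carries a label.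

Now follow the bonds. Where does the new bond go? It joins the two terminal methylene carbons: C6-C8 forms, and N4-C7 breaks. Four other bonds change their order in the same step. C5-N4 rises to a double bond, C7-C9 rises to a double bond, C6-C5 drops to a single bond, and C9-C8 drops to a single bond. Which atoms react? N4, C5, C6, C8, C9 and C7; at the saddle point they form a ring of six atoms, a chair.

What do you have in the product? An amidine: C5 bears the pyrrolidine nitrogen, N4 with its methyl group, and a chain of four carbons, C6, C8, C9 and C7, that ends in a terminal double bond.

The geometries come from B3LYP-D3(BJ)/def2-SVP; the barriers, electronic energies in the gas phase, count from the reactant at its lowest located minimum. This step's barrier reads 41.7 kcal/mol at B3LYP/def2-SVP and 39.1 kcal/mol at B3LYP-D3(BJ)/def2-SVP, a move by -2.6 kcal/mol. The class's own record, 2,091 steps computed alike: a median move of -3.3 kcal/mol, eight of ten from -5.2 kcal/mol to -1.6 kcal/mol: this step lies inside that span. The barrier at B3LYP/def2-SVP with the class's median added came within 1.9 kcal/mol of the barrier at B3LYP-D3(BJ)/def2-SVP in eight of ten or more of these steps: allow for as much on a next step of the class. For this step too the sum came within the allowance: 38.4 kcal/mol, 0.7 kcal/mol from its barrier at B3LYP-D3(BJ)/def2-SVP.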